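I start from the drawing: `C[C:5](=[O:3])[N-:7][N+:8]#[C:2]c1ccncc1>>C[c:5]1[o:3][c:2](-c2ccncc2)[n:8][n:7]1`. C5 carries a methyl group, is double-bonded to O3 and is tied to N7. N7 has the negative formal charge and N8 the positive one. C2 is triple-bonded to N8, and C2 carries the pyridine ring directly. So one reacting atom bears an aromatic ring, and the methyl group stands next to the other, on the carbon that holds O3.

As drawn, from left to right, this step is a ring closure of an N-acyl nitrile imine to a 1,3,4-oxadiazole.

Now the bookkeeping. C2-O3 forms, and that is the one new bond I have to make. The drawing shows no bond breaking outright. C5-O3 drops to a single bond. N7-C5 rises to a double bond. C2-N8 is drawn triple on the left and double on the right. The product has a five-membered ring and carries no formal charges.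

I have my questions. How close are the two closing atoms at the saddle point? How far have the neighbouring bonds moved by then? Does the charge on either closing atom shift? How high is the climb, and where does the step end?

I take the distance to begin with. The saddle point shows C2-O3 at 2.33 Å at the transition state. The closed ring has C2-O3 at 1.36 Å at the product end of the path.

Next I need a measure of progress. Charges are IAO charges and bond orders are Wiberg bond orders in the IAO basis, at B3LYP-D3(BJ)/def2-SVP. At the saddle point I read a bond order of 0.21 for C2-O3 at the transition state. C2-O3 has covered 16% of the way to its product bond order. The neighbouring bonds stand at a bond order of 1.19 for N7-C5, a bond order of 2.20 for C2-N8 and a bond order of 1.64 for C5-O3. I can place the saddle point now: this is an early transition state. Along the path the bonds change in one stage.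

On to the charges, each atom taken on its own. The oxygen has O3 with a charge of -0.46 e at the reactant end of the path, beside O3 with a charge of -0.46 e at the transition state. The carbon has C2 with a charge of 0.09 e at the reactant end of the path, beside C2 with a charge of 0.18 e at the transition state.

Now I turn to the energy. What follows is electronic energy at ωB97M-V/def2-TZVP on geometries from B3LYP-D3(BJ)/def2-SVP in the gas phase wherever nothing else is named, with each barrier counted from the reactant at its lowest located minimum. The barrier in electronic energy above the reactant at its lowest located minimum in the gas phase, always with the saddle point and the minima on both sides as optimised at B3LYP-D3(BJ)/def2-SVP, comes to 6.0 kcal/mol at B3LYP-D3(BJ)/def2-SVP, 4.0 kcal/mol at B3LYP-D3(BJ)/6-31G(d), 5.8 kcal/mol at B3LYP-D3(BJ)/def2-TZVP, 7.5 kcal/mol at M06-2X/def2-TZVP and 4.4 kcal/mol at ωB97M-V/def2-TZVP.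

I also check a polar continuum. Going from the gas phase to the SMD (solvation model based on density) continuum model of acetonitrile at B3LYP-D3(BJ)/def2-SVP, in electronic energy, raises the barrier, counted from the reactant at its lowest located minimum, by 1.5 kcal/mol.

That leaves the end of the step. Once the ring is closed, the calculation gives a -42.9 kcal/mol reaction energy in electronic energy between the separate, relaxed molecules of the two sides at ωB97M-V/def2-TZVP//B3LYP-D3(BJ)/def2-SVP in the gas phase.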